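What could a forecaster see of this step, and what could it not? It saw the structures and the bonds that change, and it saw no number from the calculation. The reaction as drawn is `c1cccc2oc(CC)c(C(=O)c3cc(n[c:3]([Cl:6])c3)Cl)c12.C[S-:7]>>C(C)c1oc2ccccc2c1C(=O)c1cc(Cl)n[c:3](c1)[S:7]C.[Cl-:6]`. In kind, the step is an attack of an anion on a halogen-bearing aromatic carbon. In the labelled structures C3 bears Cl6 in the reactant and S7 in the product, so C3-S7 forms and C3-Cl6 breaks. What has to be known is how high the barrier stands and how long these two bonds are at the saddle point.

What could be reasoned from the drawing alone? The forecaster reasoned that the ring nitrogen next to C3 could carry negative charge directly. It reasoned that the ketone could help only through induction. The forecaster thought the second chlorine would add inductive withdrawal. In the gas phase, the forecaster mistook the thiolate for a fairly weak nucleophile, though it is a strong one, and judged chloride a good leaving group.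

What would that mean for the transition state? The forecaster expected a single transition state with bond making and bond breaking fairly balanced. C3-S7 should be somewhat longer there than a normal aryl sulfide bond. The forecaster reasoned that C3-Cl6 should be stretched, since the chloride would begin to leave as the thiolate adds. And the height? The forecaster reasoned that the barrier should reflect an activated ring with only weak help from the ketone and what it mistook for a modest nucleophile.

What stands behind the answers? Behind both geometries and energies stands OrbMol v2, which is a neural network potential. Gas-phase electronic energy is meant, counted from the complex of both partners.

What is the barrier, then? The calculation arrives at a 4.4 kcal/mol barrier. The blind forecast of 11.0 kcal/mol for the barrier turned out 6.6 kcal/mol too high. The step as a whole comes with a -40.7 kcal/mol reaction energy from one end of the path to the other, with the products together as one complex. Just one starting conformer and arrangement of the partners was followed.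

Where does the sulfur stand at the transition state? The optimised structures show C3-S7 of length 1.76 Å at the product end and a C3-S7 distance of 2.42 Å at the saddle point. The forecast of 2.15 Å for C3-S7 turned out 0.27 Å too short. How much bond does that distance carry? GFN2-xTB yielded both the charges and the Wiberg bond orders. Here the calculation yields a C3-S7 bond order of 0.35 at the saddle.

There remains C3-Cl6, the bond that breaks. What has to be known about it is its bond order and its stretch. The same structure has a C3-Cl6 bond order of 0.92. The lengths come to a C3-Cl6 distance of 1.74 Å at the path's reactant end and a C3-Cl6 distance of 1.78 Å in the transition structure. The forecast of 2.05 Å for C3-Cl6 turned out 0.27 Å too long. Bond making and bond breaking are less balanced than the forecaster expected, with C3-S7 partly formed while C3-Cl6 is still almost intact. The potential was fitted to ωB97M-V with def2-TZVPD. A shift fitted to DFT on similar steps lowered the energy of the saddle point by three tenths of a kcal/mol.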